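In `C[SiH:5](C)[CH2:7]/[CH:6]=[CH:4]/c1cc(F)cc(F)c1>>C[SiH:5](C)[C@H:4](c1cc(F)cc(F)c1)[CH:6]=[CH2:7]`, the bond to be made is Si5-C4 and the bond to be broken is Si5-C7. As drawn, from left to right, this step is a 1,3-silyl shift of an allylsilane.

What is the reactant? It is a neutral open-chain molecule in which three carbons in a row, C7, C6 and C4, link a silicon atom to a phenyl ring. C7 is a methylene carbon, bonded to Si5 and to C6. C6 and C4 each carry one hydrogen and share the double bond of the chain, which is drawn E.

What sits at the reacting atoms? Si5 carries two methyl groups and one hydrogen, and it keeps all three in the product as drawn. C4 carries the phenyl ring, which has fluorine atoms at both positions meta to C4. C6 carries its hydrogen and nothing else beyond the chain.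

What happens along the chain? C6 stands between C7 and C4, so the silicon atom passes from one end of the three-carbon chain to the other and stays off the middle carbon in both structures. C7-C6 rises to a double bond. C6-C4 drops to a single bond. The phenyl ring and its two fluorine atoms are the same on both sides of the arrow.

What is new in the product? Si5-C4 is the new bond, and C7-C6 is the new double bond, with C7 now a methylene end bonded to no silicon. C4 now bears four different groups: the silyl group, the phenyl ring, a vinyl group and a hydrogen. It is a stereocentre, drawn with one configuration.

The geometries come from B3LYP-D3(BJ)/def2-SVP; the barriers, electronic energies in the gas phase, count from the reactant at its lowest located minimum. At B3LYP-D3(BJ)/def2-SVP this step's barrier is 47.5 kcal/mol, at B3LYP-D3(BJ)/def2-TZVP 46.3 kcal/mol: a move by -1.2 kcal/mol. In its class, 138 steps computed alike, the same change comes to -1.3 kcal/mol in the median and to between -1.6 kcal/mol and -0.9 kcal/mol in eight of ten: this step lies inside that span. The barrier at B3LYP-D3(BJ)/def2-SVP with the class's median added came within 0.4 kcal/mol of the barrier at B3LYP-D3(BJ)/def2-TZVP in eight of ten or more of these steps: allow for as much on a next step of the class. This step's own sum, 46.2 kcal/mol, misses its barrier at B3LYP-D3(BJ)/def2-TZVP by 0.1 kcal/mol: within the allowance; with nothing added the two barriers lie 1.2 kcal/mol apart; this step is itself among the 138 steps counted.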